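The forecaster's first thought on seeing `c1c(n2c(c([C:9]#[CH:8])cn2)nc1-c1ccccc1)NCc1cnccc1.[N+:1](=[N-:7])=[N:6]Cc1ccc(cc1)F>>c1(ccc(C[n:6]2[n:1][n:7][c:9](-c3c4n(c(NCc5cccnc5)cc(n4)-c4ccccc4)nc3)[cH:8]2)cc1)F` was that azide and alkyne would both have to bend away from their linear arrangements, and that this bending should carry the barrier.

The drawing shows a cycloaddition of an azide to a terminal alkyne that gives the 1,4-triazole.

Reading the drawing for myself: in the substrate, C8 is the terminal alkyne carbon with its hydrogen, and C9 is joined to the fused ring system. In the fluorobenzyl azide, N6 bears the benzylic carbon, N1 is the central nitrogen and N7 the terminal one. The new bonds are C8-N6 and C9-N7. In the product, the triazole ring carries the fluorobenzyl group on N6 and the fused ring system on C9, and C8 keeps its hydrogen.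

The forecaster saw the structures, the changing bonds, the method and the questions, and no number. The forecaster reasoned that the methylene carbon would insulate the fluorinated ring from the azide, so the azide should behave like a simple alkyl azide. The forecaster thought the fused ring system could conjugate with the alkyne but should not strongly activate it. The barrier should therefore stay close to that of ordinary alkyl azide and aryl alkyne pairs. Contact between the two large aromatic partners should bring the electronic barrier down slightly, the forecaster argued.

For the geometry, the forecaster reasoned that the terminal carbon C8 could approach closely, while the ring system on C9 should stabilise developing charge there and let that bond form less. The forecaster judged that N6 would be the more nucleophilic end of the azide, which should favour its bond to C8. The forecaster expected C8-N6 to be the shorter of the two new bonds at the transition state and C9-N7 the longer.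

Now the calculation.

Both geometries and energies were produced by the neural network potential OrbMol v2. The potential approximates ωB97M-V with def2-TZVPD. Energies and geometries both include a correction from a small network taught on similar steps at the potential's target DFT level.

Gas-phase electronic energy is meant, counted from the isolated molecules.

The climb comes out as a barrier of 20.4 kcal/mol. The barrier rests on a single initial conformer.

The blind forecast of 18.0 kcal/mol for the barrier came out 2.4 kcal/mol too low.

The step as a whole carries a -76.1 kcal/mol reaction energy, between the separate, relaxed molecules of both sides.

Next, the bonds of the forming ring.

GFN2-xTB yielded both the charges and the Wiberg bond orders.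

The two new bonds appear with C8-N6 with a bond order of 0.28 at the saddle and C9-N7 with a bond order of 0.24. On the alkyne side the optimised structure shows C8-C9 with a bond order of 2.52. On the azide side it has N6-N1 with a bond order of 1.43 and N1-N7 with a bond order of 2.12.

Lengths now. For scale, I note C8-N6 at 1.35 Å in the path's last minimum and C9-N7 at 1.36 Å at the product end.

The saddle point itself has C8-N6 measuring 2.08 Å at the transition state.

The guess of 2.13 Å for C8-N6 proved 0.05 Å too long.

Its partner bond stands at C9-N7 at 2.23 Å at the saddle point.

The guess of 2.26 Å for C9-N7 turned out 0.03 Å too long.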